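A: Start with the reactant, `C[C@@H:2]1[CH2:5][C@@:8]1(N)[CH:3]=O`. It holds a ring of three carbon atoms: C2, C5 and C8. C2 bears a methyl group and a hydrogen, C5 is a methylene, and C8 bears an amino group and the formyl carbon C3.

B: And the product?

A: The product is `C/[CH:2]=[C:8](\N)[CH2:5][CH:3]=O`, an open chain. The methylene C5 now sits between C8 and the formyl carbon C3, and C8 is drawn with a double bond to C2. The amino group stays on C8 and the methyl group stays on C2.

B: Then list the bonds.

A: C5-C3 forms. C8-C3 breaks. C2-C5 breaks, which opens the ring. C8-C2 rises to a double bond. The labelled reaction is `C[C@@H:2]1[CH2:5][C@@:8]1(N)[CH:3]=O>>C/[CH:2]=[C:8](\N)[CH2:5][CH:3]=O`.

B: So the formyl group moves from one ring carbon to its neighbour while the ring opens. Which atoms take part at the saddle point?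

A: C2, C5, C8 and C3; the reacting atoms form a ring of four atoms at the transition state.

B: My questions, then. Do these bonds change together or one after the other? Where on the path does the transition state lie? How high is it?

A: Two conventions to begin with: by bond order is meant the Wiberg bond order in the IAO basis. Also, the level is B3LYP-D3(BJ)/def2-SVP in the gas phase and the energies are given in electronic energy, unless something else is named; a barrier is counted from the minimum at the reactant end of the path.

B: Take a point near the reactant end. How close has the formyl carbon come to the methylene there, and what do the two bonds that must break look like?

A: In the calculation, at 24% of the stretch of the path in which the bonds change the electronic energy at B3LYP-D3(BJ)/def2-SVP in the gas phase is 35.1 kcal/mol above the minimum at the reactant end of the path, with C5-C3 at 1.87 Å (bond order 0.48), C8-C3 at 1.48 Å (0.99), C2-C5 at 1.55 Å (0.96).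

B: Does that say anything about the sequence?

A: On the formyl shift, along the path C5-C3 changes before C8-C3. On the ring opening, along the path C5-C3 changes before C2-C5.

B: Where does the new bond pass its midpoint?

A: By the computed bond orders, C5-C3 reaches half of its change at 26% of the stretch of the path in which the bonds change.

B: Next I want the region around the top. Where is the saddle point?

A: On this path, the transition state comes at 70% of that stretch, and judged by how far the bond changes have come, the transition state is late.

B: Look just beyond it, at the old link of the formyl carbon to C8 and at the ring bond across from it. Where do they stand?

A: The optimised path has this: at 74% of the stretch of the path in which the bonds change the electronic energy at B3LYP-D3(BJ)/def2-SVP in the gas phase is 63.2 kcal/mol above the minimum at the reactant end of the path, with C5-C3 at 1.49 Å (bond order 0.98), C8-C3 at 1.73 Å (0.58), C2-C5 at 2.22 Å (0.32).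

B: Is there any stop on the way, or is it one climb?

A: As computed, the path runs in one stage.

B: Then the height of the climb itself.

A: The path's own top corresponds to a barrier of 63.9 kcal/mol in electronic energy above the minimum at the reactant end of the path at B3LYP-D3(BJ)/def2-SVP in the gas phase.

B: And with energies at the second level on the same geometries?

A: That single-point treatment yields a barrier of 64.4 kcal/mol in electronic energy above the minimum at the reactant end of the path at ωB97M-V/def2-TZVP//B3LYP-D3(BJ)/def2-SVP in the gas phase.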